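Bonds to make and break, read off `CC[N:9]=[N+:3]=[N-:1].CS(=O)(=O)/[CH:5]=[CH:4]/C>>CC[N:9]1[N:3]=[N:1][C@H:4](C)[C@H:5]1S(C)(=O)=O`. Two bonds form: N9-C5 forms between the ethyl-bearing end of the azide and the sulfonyl-bearing alkene carbon, and N1-C4 forms between the terminal azide nitrogen and the methyl-bearing alkene carbon. No bond breaks outright in the drawing. N9-N3 drops to a single bond, and C5-C4 drops to a single bond. One partner is ethyl azide, a chain of three nitrogens: N9 carries the ethyl group through its methylene end, N3 in the middle has the formal positive charge, and N1 at the end has the formal negative charge. The other partner is an alkene with one hydrogen on each of its two carbons. C5 bears a methylsulfonyl group, whose sulfur carries two oxygens and a methyl group, and C4 bears a methyl group; these two substituents are drawn trans across the double bond. The product has a new ring of five atoms, three nitrogens in a row and two carbons, and it is drawn with no formal charges. C4 and C5 are both drawn as stereocentres in it.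

We have computed 48 reactions of this reaction's class ourselves and counted them into a card (the numbers of one class's reactions, counted together); as drawn, each of them is a 1,3-dipolar cycloaddition of an azide to an alkene; these reactions all pair an azide with an (E)-1,2-disubstituted alkene. The setting: electronic energy, ωB97M-V/def2-TZVP//B3LYP-D3(BJ)/def2-SVP, the gas phase; a barrier is measured from the separated molecules. The card's barriers: median 16.8 kcal/mol; eight in ten from 12.6 kcal/mol to 20.8 kcal/mol. The card's test on itself: each member is left out in turn and given the median of the others; the mean absolute error is 2.6 kcal/mol, and 46% of the estimates lie within two kcal/mol. Left out in its turn, this reaction is given 16.8 kcal/mol. 16.8 kcal/mol is the barrier from this reaction's own calculation. Among the card's barriers this one lies inside the span that holds eight of ten. The estimate meets the calculated barrier to the tenth; the card's mean error is 2.6 kcal/mol. At the saddle point, in eight of ten of the card's reactions N9-C5 measures between 2.03 Å and 2.16 Å; the card's estimate is 2.08 Å, the calculated length 2.10 Å; in eight of ten of the card's reactions N1-C4 measures between 2.05 Å and 2.26 Å; the card's estimate is 2.15 Å, the calculated length 2.03 Å. The estimate has the two forming bonds the wrong way round: it makes N1-C4 the longer, the calculation N9-C5.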